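`[N-:1]=[N+:9]=[O:2].COC(C[C:6]#[CH:8])OC`

C6 carries a methylene group and C8 a single hydrogen, while on the other molecule O2 and N1 are the two end atoms of a three-atom chain with N9 in its middle: `[N-:1]=[N+:9]=[O:2].COC(C[C:6]#[CH:8])OC>>COC(C[c:6]1[o:2][n:9][n:1][cH:8]1)OC`. The step drawn here, read from left to right, is a 1,3-dipolar cycloaddition of nitrous oxide to an alkyne.

The left side holds two molecules. Nitrous oxide, `[N-:1]=[N+:9]=[O:2]`, has a formal negative charge on N1 and a formal positive charge on N9. The alkyne, `[CH:8]#[C:6]CC(OC)OC`, has its triple bond at the end of a chain: C8 is the terminal carbon, and C6 links through the methylene group to a carbon that bears one hydrogen and two methoxy groups. The right side holds one molecule, `COC(C[c:6]1[cH:8][n:1][n:9][o:2]1)OC`, with a ring of five atoms that runs O2, N9, N1, C8, C6 and back to O2. It carries no formal charge. Two bonds are new. O2-C6 forms, joining the oxygen end of nitrous oxide to the inner alkyne carbon, and N1-C8 forms, joining the nitrogen end to the terminal carbon. No bond is gone outright, and no atom leaves either molecule. O2 now has two neighbours, N9 and C6, and O2-N9 drops to a single bond. C6-C8 is a triple bond in the alkyne and a ring bond in the product.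

The energies are electronic, in the gas phase; reaction energies are differences between the separate, relaxed molecules of the two sides; one set of geometries, optimised at B3LYP-D3(BJ)/def2-SVP, serves both levels. For this step the calculation gives a reaction energy of -43.1 kcal/mol at B3LYP/def2-SVP and of -47.3 kcal/mol at B3LYP-D3(BJ)/def2-SVP: a shift of -4.2 kcal/mol. Over 119 counted steps of this class, the median shift is -4.3 kcal/mol and eight of ten fall between -6.0 kcal/mol and -3.9 kcal/mol; this step, one of those counted, lies inside that span. As to a further step of the class, the estimate of the reaction energy at B3LYP-D3(BJ)/def2-SVP is the value at B3LYP/def2-SVP less 4.3 kcal/mol, with a margin of 1.7 kcal/mol, as far as that span reaches from the median; the margin tells how well the one level can stand in for the other in this class, not how accurate either is. Applied to this step, the rule turns -43.1 kcal/mol into -47.4 kcal/mol (less 4.3 kcal/mol); the value computed at B3LYP-D3(BJ)/def2-SVP is -47.3 kcal/mol, 0.1 kcal/mol away, inside the margin; taken over unchanged, the value at B3LYP/def2-SVP would lie 4.2 kcal/mol from the one at B3LYP-D3(BJ)/def2-SVP.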